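Exam question: following the step `Clc1ccc([N:9]=[N+:7]=[N-:2])cc1.CC[C:4]#[CH:3]>>CC[c:4]1[n:2][n:7][n:9](-c2ccc(Cl)cc2)[cH:3]1` from its reactant end to its product end, which bonds form, where does the transition state lie, and how high is the barrier?

The answer starts at the reactant end, where two molecules stand as drawn, the azide `Clc1ccc([N:9]=[N+:7]=[N-:2])cc1` and the alkyne `CC[C:4]#[CH:3]`, and neither N9 nor N2 has any bond to a carbon of the alkyne. The azide is a chain of three nitrogen atoms. N9 carries the benzene ring, which has a chlorine atom para to N9; N7 in the middle bears the formal positive charge; N2 at the open end bears the formal negative charge. In the alkyne, C3 is the terminal carbon with its hydrogen, C4 carries the ethyl group, and the two are joined by the triple bond C3-C4.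

The product is `CC[c:4]1[n:2][n:7][n:9](-c2ccc(Cl)cc2)[cH:3]1`, and it holds a five-membered ring. Reading the labels across the arrow, the ring runs N9, N7, N2, C4, C3 and back to N9. Two bonds form, N9-C3 and N2-C4. N9 keeps the benzene ring, C3 keeps its hydrogen and C4 keeps the ethyl group. As drawn, from left to right, this step is a 1,3-dipolar cycloaddition of an azide to an alkyne.

In what comes, by bond order is meant the Wiberg bond order in the IAO basis, by charge the IAO charge. The drawings leave three things open: the place of the transition state on the path, the progress of the bond changes there, and the height of the barrier. For the energies, the setting, unless another is named: electronic energy, B3LYP-D3(BJ)/def2-SVP, the gas phase, with a barrier measured from the complex of the two partners.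

Where does the transition state lie? The transition state lies at 31% of the stretch of the path in which the bonds change. There, the atoms to look at are N9 and C3, and N2 and C4. At 31% of the stretch of the path in which the bonds change, the electronic energy at B3LYP-D3(BJ)/def2-SVP in the gas phase is 19.8 kcal/mol above the complex of the two partners, with N9-C3 at 2.22 Å (bond order 0.26), N2-C4 at 2.14 Å (0.31). How far have the bond changes come at this point? Judged by how far the bond changes have come at the transition state, 22% on average (under 40% early, over 60% late), the transition state is early; the per cent of the stretch says where it lies on the way, which is another measure.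

How high is the barrier? The calculation finds a barrier of 19.8 kcal/mol at B3LYP-D3(BJ)/def2-SVP in the gas phase, in electronic energy, above the complex of the two partners. Beside it stands a barrier of 24.2 kcal/mol at ωB97M-V/def2-TZVP//B3LYP-D3(BJ)/def2-SVP in the gas phase, in electronic energy, above the complex of the two partners. Along the path the bonds change in one stage.

Then turn again to N9-C3 and N2-C4. At 76% of the stretch of the path in which the bonds change, the electronic energy at B3LYP-D3(BJ)/def2-SVP in the gas phase is 14.8 kcal/mol below the complex of the two partners, with N9-C3 at 1.76 Å (bond order 0.87), N2-C4 at 1.56 Å (1.01). At 76% of that stretch the path is not yet at its end: the energy there lies 50.4 kcal/mol above the minimum at the product end of the path. The step as a whole has a -65.2 kcal/mol reaction energy at B3LYP-D3(BJ)/def2-SVP in the gas phase, in electronic energy, between the minima at the two ends of the path.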